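Look at the step as drawn: `N[CH:7]=[O:5].C=[CH:2][NH:6][NH2:9]>>C=[CH:2][CH:7](N)[OH:5].[H]/[N:9]=[N:6]\[H]`. What sits on the reacting atoms? In the first molecule, C7 carries an amino group, a hydrogen and the doubly bonded O5. In the second, C2 is the inner carbon of a vinyl group with a methylene end. It holds N6, which in turn holds the end nitrogen N9 with its two hydrogens, one of them H9.

You can now read off the bookkeeping. C2-C7 forms and H9-O5 forms, while N6-C2 breaks and N9-H9 breaks. N6-N9 rises to a double bond and C7-O5 drops to a single bond. So the vinyl group passes to the carbonyl carbon, H9 passes to O5, and the two nitrogens leave as a molecule of their own, `[H]/[N:9]=[N:6]\[H]`. At the saddle point the reacting atoms form a ring of six atoms: C2, C7, O5, H9, N9 and N6.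

This saddle point and the minima on both sides were optimised at B3LYP-D3(BJ)/def2-SVP, and every other level you meet is a single point on those geometries. How high is the barrier at each level? And what separates the two sides of the step? As for the convention, the level is B3LYP-D3(BJ)/def2-SVP in the gas phase and the energies are given in electronic energy, unless something else is named; a barrier is counted from the separated molecules.

Start with the shifts, one level at a time. Take the level that keeps the basis set and leaves the dispersion term out of its name. In electronic energy in the gas phase, the change from B3LYP-D3(BJ)/def2-SVP to B3LYP/def2-SVP//B3LYP-D3(BJ)/def2-SVP raises the barrier, counted from the separated molecules, by 5.6 kcal/mol. Now take the level with another functional and another basis set. In electronic energy in the gas phase, the change from B3LYP-D3(BJ)/def2-SVP to ωB97M-V/def2-TZVP//B3LYP-D3(BJ)/def2-SVP raises the barrier, counted from the separated molecules, by 10.2 kcal/mol.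

What are the barriers themselves? With the saddle point and the minima on both sides kept as optimised at B3LYP-D3(BJ)/def2-SVP, the barrier in electronic energy above the separated molecules in the gas phase comes to 75.6 kcal/mol at B3LYP-D3(BJ)/def2-SVP, 81.2 kcal/mol at B3LYP/def2-SVP and 85.9 kcal/mol at ωB97M-V/def2-TZVP.

Now for the two sides of the step, taken as relaxed molecules. What lies between them? Begin with a reaction energy of 37.4 kcal/mol in electronic energy between the separate, relaxed molecules of the two sides at B3LYP-D3(BJ)/def2-SVP in the gas phase. Next comes a reaction energy of 38.1 kcal/mol in electronic energy between the separate, relaxed molecules of the two sides at B3LYP/def2-SVP//B3LYP-D3(BJ)/def2-SVP in the gas phase. Then you have a reaction energy of 31.4 kcal/mol in electronic energy between the separate, relaxed molecules of the two sides at ωB97M-V/def2-TZVP//B3LYP-D3(BJ)/def2-SVP in the gas phase.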